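`Fc1ccccc1[C:2]#[N+:6][S-:5].O=C[CH:4]=[CH2:9]`

Two bonds have to be made, C2-C4 and S5-C9, and none has to be broken outright, in the reaction `Fc1ccccc1[C:2]#[N+:6][S-:5].O=C[CH:4]=[CH2:9]>>O=C[C@@H:4]1[C:2](c2ccccc2F)=[N:6][S:5][CH2:9]1`. As drawn, from left to right, this step is a 1,3-dipolar cycloaddition of a nitrile sulfide to an alkene. The nitrile sulfide `Fc1ccccc1[C:2]#[N+:6][S-:5]` is a chain of three atoms, C2, N6 and S5, with a triple bond between C2 and N6, a formal positive charge on N6 and a formal negative charge on S5. C2 carries a benzene ring with a fluorine atom ortho to the point of attachment. The alkene `[CH2:9]=[CH:4]C=O` is propenal: C4 bears an aldehyde group and one hydrogen, and C9 is a methylene end. The new bond C2-C4 joins the aryl-bearing carbon of the nitrile sulfide to the carbon with the aldehyde group, and the new bond S5-C9 joins the sulfur end to the methylene end. C4-C9 drops to a single bond. C2-N6 is drawn triple on the reactant side and double on the product side. The product `O=C[C@H:4]1[CH2:9][S:5][N:6]=[C:2]1c1ccccc1F` is a dihydroisothiazole, a five-membered ring with the sequence C2, N6, S5, C9, C4, and it carries no formal charges. In this ring, C4 is a stereocentre, drawn with a single configuration. By reaction energy is meant the difference between the separate, relaxed molecules of the two sides; the comparison is of electronic energies in the gas phase; one set of geometries, optimised at B3LYP-D3(BJ)/def2-SVP, serves both levels. From B3LYP/def2-SVP to B3LYP-D3(BJ)/def2-SVP this step's reaction energy goes from -33.0 kcal/mol to -41.9 kcal/mol: a shift of -8.9 kcal/mol. Among the 792 steps counted for this class, the median shift is -10.1 kcal/mol, with eight of ten between -11.9 kcal/mol and -8.1 kcal/mol; this step, one of those counted, lies inside that span. Given a further step of the class, the reaction energy at B3LYP-D3(BJ)/def2-SVP is estimated as the one at B3LYP/def2-SVP less 10.1 kcal/mol, with a margin of 2.0 kcal/mol (how far that span reaches from its median); it is the shift's spread that the margin measures: how near either level comes to the true value is another matter. Applied to this step, the rule turns -33.0 kcal/mol into -43.1 kcal/mol (less 10.1 kcal/mol); at B3LYP-D3(BJ)/def2-SVP the calculation gives -41.9 kcal/mol, a gap of 1.2 kcal/mol, inside the margin. With the geometries unchanged, a better level, ωB97M-V/def2-TZVP, gives this step a reaction energy of -49.4 kcal/mol.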